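`c1([CH2:3][N:6]2[CH2:1][CH2:2][CH:7](/[CH:8]=C\c3noc4c3cccc4)[CH2:5][CH2:4]2)ccccc1`

A piperidine ring sits at the centre of this molecule. Its nitrogen N6 holds a benzyl group through C3, with a phenyl ring on the far side of that carbon. The ring carbon C7, opposite N6, holds an alkene link through C8, and that link ends on a benzisoxazole, where a benzene ring is fused to an isoxazole ring. `c1([CH2:3][N:6]2[CH2:1][CH2:2][CH:7](/[CH:8]=C\c3noc4c3cccc4)[CH2:5][CH2:4]2)ccccc1` The moving atoms are the ring's own, C2-C1-N6-C4-C5-C7, and both arms stay attached to them throughout. The step is a piperidine ring moving out of its chair. The chair is the one in which C3 on N6 is axial and C8 on C7 is equatorial. Whether this chair is the lower of the two was not computed. Both energies and geometries were produced by OrbMol v2, a neural network potential.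

The forecaster began from the cyclohexane path, in which a ring passing out of its chair had to cross a region where several ring torsions came close to eclipsing. It judged the nitrogen to make that crossing a little cheaper than in an all-carbon ring, as N6 had a lone pair in place of a hydrogen, shorter carbon-nitrogen bonds and softer torsions. It then noted that the start was not the best chair, as the axial benzyl carbon C3 suffered gauche contacts with axial hydrogens on the ring. Part of that strain, it reasoned, would be released as the ring twisted and C3 swung to a splayed, pseudo-equatorial place, and this would lower both the barrier and the end energy measured from this start. The alkenyl group on C7 looked too far from the ring to add much (a mistaken premise, as the group is bonded directly to the ring), and the benzyl phenyl, free to rotate, stood to lose only a little contact with the ring. It settled on a barrier somewhat under the plain-ring value and an end point well above the start.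

From the chair the ring passes to a twist-boat. Gas-phase electronic energy is meant, measured from the first minimum. The path crosses a saddle point 11.8 kcal/mol above the start. The barrier is that of a single starting conformer. On the barrier the forecaster said 9.5 kcal/mol, which is 2.3 kcal/mol too low. The second minimum sits 5.4 kcal/mol above the first, and the same saddle point costs 6.4 kcal/mol for the reverse step. On end minus start the forecaster named 4.0 kcal/mol, which is 1.4 kcal/mol too low. The potential was fitted to ωB97M-V with def2-TZVPD. The geometry tells the story along the path. At the saddle point the sum of the three bond angles at N6 comes to 338°; it is about 335° in the chair and about 335° in the twist-boat. The ring's puckering amplitude is 0.56 Å in the chair, 0.56 Å in the transition structure and 0.78 Å in the twist-boat. The step ends before the inverted chair, which was not computed.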